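`C[C@@H](c1ccc(Cl)cc1)[CH:5]=[O+:9][BH-:4](C)C`

The carbon C5 carries one hydrogen and stands next to a stereocentre, whose other groups are a methyl group, a hydrogen and a phenyl ring with chlorine opposite its point of attachment. The oxygen O9 is joined to C5 by a double bond and to the boron B4 by a single bond. B4 carries two methyl groups and the hydrogen H4, and with O9 that makes four bonds at boron. As drawn, O9 bears a formal positive charge and B4 a formal negative one, so the reactant is neutral overall.

What happens to these atoms? Written out, the step is `C[C@@H](c1ccc(Cl)cc1)[CH:5]=[O+:9][BH-:4](C)C>>C[C@@H](c1ccc(Cl)cc1)[CH2:5][O:9][B:4](C)C`.

Which bonds change? H4 leaves B4 and ends on C5, within the one molecule: H4-C5 forms and B4-H4 breaks. C5-O9 drops to a single bond. B4-O9 is drawn as a single bond on both sides.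

What does the product look like? C5 carries two hydrogens, and its other two bonds go to O9 and to the stereocentre. O9 has two single bonds, one to C5 and one to B4. B4 has three bonds, to O9 and to its two methyl groups. Neither formal charge remains, and the product is neutral like the reactant.

Is anything else touched? The stereocentre is written alike on both sides, and none of its bonds changes. The chlorinated ring and the methyl groups on boron keep their bonds as well. One reactant gives one product, and no fragment leaves.

No structure was relaxed in a solvent: each number there rests on single points at the gas-phase geometries and is set against the gas phase; energies are electronic, at B3LYP-D3(BJ)/def2-SVP, the barrier counted from the minimum at the reactant end of the path; 0.5 kcal/mol or less counts as about the same.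

The calculation finds a barrier of 10.6 kcal/mol in the gas phase for this step.

In acetonitrile the conductor-like model raises the barrier by 2.0 kcal/mol and SMD raises it by 2.6 kcal/mol.

In toluene the conductor-like model raises the barrier by 1.1 kcal/mol and SMD raises it by 1.0 kcal/mol.

Acetonitrile leaves the barrier 0.9 kcal/mol above where toluene leaves it, both in the conductor-like model.

Charges are IAO charges.

The named atoms are the boron B4, the oxygen O9, the carbon C5 and the hydrogen H4, and at them H4-C5 forms, B4-H4 breaks and C5-O9 drops to a single bond.

The named atoms bear 0.23 e more charge, whatever its sign, at the transition state than at the reactant end of the path.

Of every 100 steps computed alike whose named atoms bear over 0.10 e more charge, signs aside, at the transition state, acetonitrile in the conductor-like model lowers the barrier in 62, leaves it about the same in 21 and raises it in 17: this step is one of the 17 with the higher barrier; in SMD acetonitrile raises this step's barrier.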